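`C[C@H:7]1[CH:9]=[C:2](c2ccoc2)[CH2:3][C:8](=O)[O:6]1`

C3-C8 and C7-O6 are the two bonds that have to break, and no pair of atoms that stand apart in the reactant has to be joined. The whole change is written `C[C@H:7]1[CH:9]=[C:2](c2ccoc2)[CH2:3][C:8](=O)[O:6]1>>C/[CH:7]=[CH:9]\[C:2](c1ccoc1)=[CH2:3].O=[C:8]=[O:6]`.

The reactant `C[C@H]1C=C(c2ccoc2)CC(=O)O1` is a six-membered cyclic ester with one double bond in its ring. Labelled, it is `C[C@H:7]1[CH:9]=[C:2](c2ccoc2)[CH2:3][C:8](=O)[O:6]1`. Going round the ring, the ester carbon C8 carries the carbonyl oxygen and is bonded to the ring oxygen O6. O6 is bonded to C7, a stereocentre that carries a methyl group and a hydrogen. C7 is bonded to C9, a ring carbon with one hydrogen, and C9 is double-bonded to C2. C2 carries a furan ring, joined through a furan carbon that is not bonded to the furan oxygen. C2 is also bonded to the methylene carbon C3, and C3 is bonded to C8, which completes the ring.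

C8 departs with both of its oxygens as carbon dioxide, `O=[C:8]=[O:6]`, and O6-C8 rises to a double bond. In the carbon chain that stays, C3-C2 rises to a double bond, C9-C7 rises to a double bond, and C2-C9 drops to a single bond. The product `C=C(/C=C\C)c1ccoc1` is an open-chain diene, labelled `C/[CH:7]=[CH:9]\[C:2](c1ccoc1)=[CH2:3]`. The methyl group stays on C7, which now sits at one end of the diene and is no longer a stereocentre. The double bond between C7 and C9 is drawn in the (Z) form. The furan ring stays on C2, now an inner carbon of the diene, and C3 is the methylene end at the other terminus. The furan ring itself is drawn unchanged.

55 reactions that we have computed ourselves make up a card of this reaction's class: each, as drawn, a retro-hetero-Diels-Alder loss of carbon dioxide from a 3,6-dihydro-2-pyranone to a diene, each with a path that joins its two ends; all of them are computed here along the path that forms the new stereogenic double bond in the (Z) form, and start from a 3,6-dihydro-2-pyranone with groups at position 6 and on the double bond. Energies are electronic energies at ωB97M-V/def2-TZVP//B3LYP-D3(BJ)/def2-SVP in the gas phase; a barrier counts from the minimum at the reactant end of the path. The card's median barrier is 46.4 kcal/mol, and eight of ten of its barriers lie between 42.1 kcal/mol and 50.2 kcal/mol. With each member left out in turn, the median of the others misses its barrier by 2.9 kcal/mol on the mean and comes within two kcal/mol for 31% of them. This reaction's own estimate, made without it, is 46.4 kcal/mol. The calculation gives a barrier of 46.9 kcal/mol. Among the card's barriers this one lies inside the span that holds eight of ten. The estimate is 0.5 kcal/mol too low; this miss is smaller than the card's mean error, 2.9 kcal/mol. At the saddle point, for C3-C8 eight of ten of the card's reactions have 1.72 Å to 1.79 Å, the card estimates 1.76 Å, and the calculation gives 1.72 Å; for C7-O6 eight of ten of the card's reactions have 2.19 Å to 2.29 Å, the card estimates 2.25 Å, and the calculation gives 2.31 Å. The saddle point is central, judged by how far the bond changes have come.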